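I look at the two molecules as drawn. The diene is `C/[CH:6]=[CH:5]/[CH:2]=[CH2:7]`. A methyl group sits on C6, next to C5. C7 is a bare methylene end, next to C2. The dienophile is `CS(=O)(=O)/[CH:1]=[CH:8]/C`. C1 carries the methylsulfonyl group. C8 carries a methyl group.

The reacting ends are C6 and C7 on one side, C1 and C8 on the other. I can pair them in two ways. In the ortho pairing, C7-C8 forms and C6-C1 forms. In the meta pairing, C7-C1 forms and C6-C8 forms. Either way, two new bonds form, and the reacting atoms form a ring of six atoms at the transition state. C2-C5 rises to a double bond. C7-C2 and C5-C6 drop to single bonds, and so does the bond between C1 and C8.

Each pairing comes in two shapes, exo and endo. That gives four named paths. The exo ortho path is `C/[CH:6]=[CH:5]/[CH:2]=[CH2:7].CS(=O)(=O)/[CH:1]=[CH:8]/C>>CS(=O)(=O)[C@H:1]1[C@H:6](C)[CH:5]=[CH:2][CH2:7][C@@H:8]1C`. The exo meta path is `C/[CH:6]=[CH:5]/[CH:2]=[CH2:7].CS(=O)(=O)/[CH:1]=[CH:8]/C>>CS(=O)(=O)[C@H:1]1[CH2:7][CH:2]=[CH:5][C@H:6](C)[C@@H:8]1C`. The endo paths make the same bonds and lead to other stereoisomers: `C[C@H]1C=CC[C@H](C)[C@H]1S(C)(=O)=O` for endo ortho and `C[C@H]1[C@H](C)C=CC[C@@H]1S(C)(=O)=O` for endo meta.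

Before I touch a number, I retell what a forecaster made of these structures. The forecaster reasoned that the sulfonyl group on C1 would make C8 the more electrophilic end. The forecaster thought that the methyl group on C6 would make C7 the more nucleophilic end. The ortho pairing should then match those ends, and the meta pairing should mismatch them in both shapes. The forecaster argued that the sulfonyl group would gain from the endo shape. The forecaster judged that the pairing of the ends would outweigh the shape. The forecaster expected that the barriers would rise from endo ortho to exo ortho, then to endo meta, then to exo meta.

What follows is electronic energy at ωB97M-V/def2-TZVP on geometries from B3LYP-D3(BJ)/def2-SVP in the gas phase wherever nothing else is named, with each barrier counted from the separated molecules. The blind forecast that the barriers would rise in the order the endo ortho path, the exo ortho path, the endo meta path and the exo meta path does not hold: in rising order of the barrier in electronic energy above the separated molecules at ωB97M-V/def2-TZVP//B3LYP-D3(BJ)/def2-SVP in the gas phase: the exo meta path, 17.6 kcal/mol, and the exo ortho path, 17.6 kcal/mol, about the same; the endo ortho path, 19.5 kcal/mol, and the endo meta path, 20.1 kcal/mol, about the same.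

Now I go through the four saddle points one at a time, watching the two new bonds of each. The bond orders are of Wiberg's kind, in the IAO basis, at B3LYP-D3(BJ)/def2-SVP.

I begin with the exo ortho structure. C6-C1 at the transition state of the exo ortho path, 2.43 Å, is longer than C7-C8, 2.10 Å. C7-C8 has made 44% of its change in bond order at the transition state of the exo ortho path, and C6-C1 has made 30% of its change in bond order.

I keep the pairing and switch to the endo shape. C6-C1 at the transition state of the endo ortho path, 2.34 Å, is longer than C7-C8, 2.17 Å. C7-C8 has made 41% of its change in bond order at the transition state of the endo ortho path, and C6-C1 has made 32% of its change in bond order.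

Now I swap the pairing and return to the exo shape. C7-C1 at the transition state of the exo meta path, 2.28 Å, is longer than C6-C8, 2.23 Å. C7-C1 has made 35% of its change in bond order at the transition state of the exo meta path, and C6-C8 has made 37% of its change in bond order. C6-C8 and C7-C1 are about equally far along at the transition state of the exo meta path.

The endo meta structure remains. C7-C1 at the transition state of the endo meta path, 2.18 Å, is shorter than C6-C8, 2.32 Å. C7-C1 has made 38% of its change in bond order at the transition state of the endo meta path, and C6-C8 has made 34% of its change in bond order. At the transition state of the endo meta path, C7-C1 and C6-C8 are about equally far along.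

Where do the four saddle points stand on the way to product? The transition state is early in all four paths.

Now the products. The exo ortho path comes to a reaction energy on the exo ortho path of -43.4 kcal/mol in electronic energy between the separate, relaxed molecules of the two sides at ωB97M-V/def2-TZVP//B3LYP-D3(BJ)/def2-SVP in the gas phase. The exo meta path shows a reaction energy on the exo meta path of -43.9 kcal/mol in electronic energy between the separate, relaxed molecules of the two sides at ωB97M-V/def2-TZVP//B3LYP-D3(BJ)/def2-SVP in the gas phase. The endo ortho path has a reaction energy on the endo ortho path of -43.9 kcal/mol in electronic energy between the separate, relaxed molecules of the two sides at ωB97M-V/def2-TZVP//B3LYP-D3(BJ)/def2-SVP in the gas phase. The endo meta path has a reaction energy on the endo meta path of -42.8 kcal/mol in electronic energy between the separate, relaxed molecules of the two sides at ωB97M-V/def2-TZVP//B3LYP-D3(BJ)/def2-SVP in the gas phase.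

Back to the barriers, two paths at a time. Across the series the calculation has a range of 2.5 kcal/mol between the lowest and the highest value of the barrier in electronic energy above the separated molecules at ωB97M-V/def2-TZVP//B3LYP-D3(BJ)/def2-SVP in the gas phase in the series. Set against the endo meta path, the barrier in electronic energy above the separated molecules at ωB97M-V/def2-TZVP//B3LYP-D3(BJ)/def2-SVP in the gas phase of the exo ortho path lies 2.5 kcal/mol below that of the endo meta path. Set against the endo ortho path, the barrier in electronic energy above the separated molecules at ωB97M-V/def2-TZVP//B3LYP-D3(BJ)/def2-SVP in the gas phase of the exo ortho path lies 1.9 kcal/mol below that of the endo ortho path. Between the two exo paths, the barrier in electronic energy above the separated molecules at ωB97M-V/def2-TZVP//B3LYP-D3(BJ)/def2-SVP in the gas phase of the exo ortho path and that of the exo meta path lie 0.0 kcal/mol apart, which counts as about the same. The exo ortho path and the exo meta path lie too close to name a winner.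

The same four structures carry a second set of computed barriers. The exo ortho path has an 8.1 kcal/mol barrier in electronic energy above the separated molecules at B3LYP-D3(BJ)/def2-SVP in the gas phase on the exo ortho path. The exo meta path has a 9.2 kcal/mol barrier in electronic energy above the separated molecules at B3LYP-D3(BJ)/def2-SVP in the gas phase on the exo meta path. The endo ortho path has a 10.3 kcal/mol barrier in electronic energy above the separated molecules at B3LYP-D3(BJ)/def2-SVP in the gas phase on the endo ortho path. The endo meta path has a 10.9 kcal/mol barrier in electronic energy above the separated molecules at B3LYP-D3(BJ)/def2-SVP in the gas phase on the endo meta path.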